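`O=[N+]([O-])c1cccc([C:9]([CH:2]=[C:4]=[O:6])=[O:8])c1.C1C[C:10](=[O:7])C1`

Two bonds have to be made, O8-C10 and C4-O7, and none has to be broken outright, in the reaction as drawn: `O=[N+]([O-])c1cccc([C:9]([CH:2]=[C:4]=[O:6])=[O:8])c1.C1C[C:10](=[O:7])C1>>O=[N+]([O-])c1cccc([C:9]2=[CH:2][C:4](=[O:6])[O:7][C:10]3(CCC3)[O:8]2)c1`.

The step drawn here, read from left to right, is a [4+2] cycloaddition of an alpha-oxoketene with a carbonyl compound to a 1,3-dioxin-4-one.

On the left stand two molecules. One partner, `[O:6]=[C:4]=[CH:2][C:9](=[O:8])c1cccc([N+](=O)[O-])c1`, is a chain of three carbons: C4 is doubly bonded to O6 and to C2, C2 carries one hydrogen, and C9 joins C2 to a ketone oxygen, O8, and to a benzene ring. That ring bears a nitro group meta to C9. The other partner, `[O:7]=[C:10]1CCC1`, is cyclobutanone, a four-membered ring of carbons whose carbonyl carbon C10 holds O7 and two ring methylene carbons.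

On the right stands one molecule, `[O:6]=[C:4]1[CH:2]=[C:9](c2cccc([N+](=O)[O-])c2)[O:8][C:10]2(CCC2)[O:7]1`, with a six-membered ring of C9, C2, C4, O7, C10 and O8. O8-C10 forms between the ketone oxygen of one partner and the carbonyl carbon of the other, and C4-O7 forms between the ketene carbon and the oxygen of cyclobutanone. C9-C2 rises to a double bond, O8-C9 drops to a single bond, C2-C4 drops to a single bond, and C10-O7 drops to a single bond. C10 now bears O7 and O8 and is the one atom shared by the six-membered and the four-membered ring, and O6 stands on C4 as a carbonyl oxygen outside the new ring.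

The energies are electronic, in the gas phase; both levels are run on one set of geometries, from B3LYP-D3(BJ)/def2-SVP; by reaction energy is meant the difference between the separate, relaxed molecules of the two sides. This step's reaction energy reads -30.8 kcal/mol at M06-2X/def2-TZVP and -29.0 kcal/mol at ωB97M-V/def2-TZVP; the shift is +1.8 kcal/mol. Within the class, over 473 counted steps, the median shift is +1.9 kcal/mol, with eight of ten between +1.2 kcal/mol and +2.5 kcal/mol; among those counted, this step lies inside that span. With a further step of this class in hand, add 1.9 kcal/mol to its reaction energy at M06-2X/def2-TZVP to estimate the one at ωB97M-V/def2-TZVP; the margin is 0.7 kcal/mol, as far as that span reaches from the median; it is the shift's spread that the margin measures: how near either level comes to the true value is another matter. On this step: -30.8 kcal/mol plus 1.9 kcal/mol gives -28.9 kcal/mol; the calculation at ωB97M-V/def2-TZVP has -29.0 kcal/mol; 0.1 kcal/mol apart, inside the margin.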